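Take the step as drawn, and read it with me: `COC(=O)[c:8]1c(=O)o[cH:9][cH:3][cH:7]1.C1CC1[CH:6]=[CH2:4]>>COC(=O)[C@@:8]12C(=O)O[C@@H:9]([CH:3]=[CH:7]1)[C@H:6](C1CC1)[CH2:4]2`.

Which bonds have to be made? Two: C8-C4 and C9-C6, each a new bond between a carbon of the ring and a carbon of the alkene. Which have to be broken? Look through both molecules and you will find no link that is lost outright. No atom leaves, and everything on the left ends up in one molecule on the right.

Now meet the molecules. The left partner, `COC(=O)c1cccoc1=O`, is a six-membered ring of five carbons and one oxygen, with a carbonyl group inside the ring. The right partner, `C=CC1CC1`, is a carbon-carbon double bond with a three-membered carbon ring on one end. The product is `COC(=O)[C@]12C=C[C@H](OC1=O)[C@H](C1CC1)C2`.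

The step drawn here, read from left to right, is a Diels-Alder reaction of a 2-pyrone with an alkene.

What happens to the double bonds as you draw it? In the ring, C8-C7 drops to a single bond and C3-C9 drops to a single bond, while C7-C3 rises to a double bond. In the alkene, C4-C6 drops to a single bond.

What do the reacting carbons carry? Start with C8. It bears the methyl ester group, and its ring neighbour on one side is the carbonyl carbon of the ring, so two carbonyl carbons sit on C8. It has no hydrogen. C9 carries one hydrogen and is bonded to the ring oxygen. On the alkene, C6 carries one hydrogen and the three-membered ring, and C4 is a methylene end with two hydrogens. So the carbon with the ester pairs with the methylene end, and the carbon next to the ring oxygen pairs with the carbon that bears the three-membered ring.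

What do you see in the product? C8 now has four carbon neighbours: the ester carbon, the ring carbonyl carbon, C7 and C4. A six-membered carbon ring runs through C8, C7, C3, C9, C6 and C4, and its one double bond is C7-C3. The carbonyl carbon and the ring oxygen form a bridge from C8 to C9. The ester group stands unchanged on C8, and the three-membered ring stands unchanged on C6.

How far a bond has come means the share that it has made of its change in Wiberg bond order between the path's two ends; energies are electronic, at B3LYP-D3(BJ)/def2-SVP, in the gas phase, counted from the complex of the two partners.

24.0 kcal/mol is the barrier, -17.7 kcal/mol the reaction energy.

The saddle point in numbers: C8-C4 2.24 Å (bond order 0.36) and C9-C6 2.15 Å (bond order 0.41).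

40%: so far, on the mean, the two forming bonds have come at the saddle point; over 181 steps of the class, computed alike, the median is 40%, and the middle eight tenths run from 37% to 43%: this step lies inside that span.

Halved at the median of their reaction energies, -14.4 kcal/mol, these steps show a median of 40% at the saddle points of the more downhill half and of 41% in the other half: within a point of each other: in this class the two halves do not part; this step is of the more downhill half.

Three classes, computed alike and ordered by their median reaction energies, each with that median and, behind it, the median of how far the bonds have come at its saddle points: 372 steps of the kind a retro-Diels-Alder loss of carbon dioxide from the bicyclic adduct of a 2-pyrone and an alkyne: -53.4 kcal/mol, 39%; this step's own class, 181 steps: -14.4 kcal/mol, 40%; 328 steps of the kind a loss of carbon monoxide from a furan-2,3-dione to an alpha-oxoketene: +19.0 kcal/mol, 68%.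

A next step of this step's class has 3 points to allow for around the class's median: eight of ten or more of its steps keep within that. With the geometries unchanged, a better level, ωB97M-V/def2-TZVP, gives this step a reaction energy of -25.3 kcal/mol. At ωB97M-V/def2-TZVP the median reaction energy for this step's class would be about -21 kcal/mol in place of -14.4 kcal/mol.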